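What is the barrier of the step that joins `[CH2:6]=[C:8]=O` and `O=[C:9]=[CH:5]Cl` to `O=C1CC(=O)C1Cl`, and what does that figure count?

Two bonds have to be made. C6-C9 forms between the methylene carbon of `[CH2:6]=[C:8]=O` and the carbonyl carbon of `O=[C:9]=[CH:5]Cl`, and C8-C5 forms between the carbonyl carbon of `[CH2:6]=[C:8]=O` and the chlorine-bearing carbon of `O=[C:9]=[CH:5]Cl`. None of the drawn bonds breaks. In the same step, C6-C8 drops to a single bond and C5-C9 drops to a single bond. The product as drawn carries a four-membered ring with two carbonyl groups and one chlorine. The step drawn here, read from left to right, is a [2+2] cycloaddition of two ketenes to a cyclobutane-1,3-dione.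

The step has one saddle point, and the height of that point can be quoted in several ways. How high does it stand in bare electronic energy? What becomes of the figure when vibrational and thermal terms enter, when the low modes are treated separately, and when the standard state changes? And from which minimum does the count begin?

For the answer, the level is ωB97M-V/def2-TZVP//B3LYP-D3(BJ)/def2-SVP in the gas phase and the energies are given in electronic energy, unless something else is named; a barrier is counted from the separated molecules. The calculation finds a barrier of 14.3 kcal/mol in electronic energy above the separated molecules at ωB97M-V/def2-TZVP//B3LYP-D3(BJ)/def2-SVP in the gas phase.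

Bare electronic energy leaves the vibrations out. Once the zero-point energy is counted, the step shows a barrier of 16.9 kcal/mol in electronic energy with zero-point energy above the separated molecules at ωB97M-V/def2-TZVP//B3LYP-D3(BJ)/def2-SVP in the gas phase.

Enthalpy is the next kind of energy. The enthalpy of activation is the enthalpy of the saddle point minus the enthalpy of the starting point of the count. This kind of energy yields a barrier of 15.6 kcal/mol in enthalpy above the separated molecules at ωB97M-V/def2-TZVP//B3LYP-D3(BJ)/def2-SVP in the gas phase.

Free energy comes next, and with it two further choices: the treatment of the low modes and the standard state. Its plain form gives a barrier of 28.5 kcal/mol in free energy (harmonic, 1 atm) above the separated molecules at ωB97M-V/def2-TZVP//B3LYP-D3(BJ)/def2-SVP in the gas phase. The separate treatment of the low modes brings a barrier of 28.7 kcal/mol in free energy (low modes after Grimme, 1 atm) above the separated molecules at ωB97M-V/def2-TZVP//B3LYP-D3(BJ)/def2-SVP in the gas phase. The molar standard state gives a barrier of 26.6 kcal/mol in free energy (harmonic, 1 M) above the separated molecules at ωB97M-V/def2-TZVP//B3LYP-D3(BJ)/def2-SVP in the gas phase. With both choices made, the step comes to a barrier of 26.8 kcal/mol in free energy (low modes after Grimme, 1 M) above the separated molecules at ωB97M-V/def2-TZVP//B3LYP-D3(BJ)/def2-SVP in the gas phase.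

Every figure so far starts from the separated molecules. The count also has a second possible start. From there the calculation has a barrier of 17.0 kcal/mol in electronic energy above the complex of the two partners at ωB97M-V/def2-TZVP//B3LYP-D3(BJ)/def2-SVP in the gas phase. Counted from the same complex, the molar free energy yields a barrier of 22.9 kcal/mol in free energy (harmonic, 1 M) above the complex of the two partners at ωB97M-V/def2-TZVP//B3LYP-D3(BJ)/def2-SVP in the gas phase. As for the gap between the two zeros, counted from the complex of the two partners the barrier in electronic energy at B3LYP-D3(BJ)/def2-SVP in the gas phase is 4.1 kcal/mol higher than counted from the separated molecules. Keep basis-set superposition in mind: with a double-zeta basis, partners that sit close use each other's basis functions, so the complex and the saddle point both come out a few kcal/mol too low relative to the separated molecules.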